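Which bonds have to be made and broken in `C[N-:3][N+:7]#[C:1]C(F)(F)F.CN(C)C(=O)[C:8]#[N:5]>>CN(C)C(=O)[c:8]1[n:3](C)[n:7][c:1](C(F)(F)F)[n:5]1`? Two bonds have to be made: C1-N5 and N3-C8. No drawn link is cut, and every pair of atoms joined on the left stays joined on the right. You will see that C1-N7 and N5-C8 are drawn as triple bonds on the left and as ring bonds on the right. As drawn, from left to right, this step is a 1,3-dipolar cycloaddition of a nitrile imine to a nitrile.

Take the left side molecule by molecule. What is `C[N-:3][N+:7]#[C:1]C(F)(F)F`? It is the nitrile imine, and you can read a chain of three atoms along it: N3, N7 and C1. N3 carries the formal negative charge and a methyl group. N7 carries the formal positive charge and bears no group at all, its neighbours being N3 and C1. C1 is joined to N7 by the triple bond and bears the trifluoromethyl group.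

And the partner, `CN(C)C(=O)[C:8]#[N:5]`? It is the nitrile, and its two reacting atoms are C8 and N5, joined by the triple bond. N5 stands at the end of the molecule and bears nothing. C8 bears the carbonyl carbon of a dimethylamide group, and that carbon in turn carries the oxygen and a nitrogen with two methyl groups.

How do the two molecules meet? The carbon end of the nitrile imine, C1, goes to the nitrogen of the nitrile, N5, and the new bond C1-N5 forms. The other end of the chain, N3, goes to the nitrile carbon, C8, and the new bond N3-C8 forms. At the saddle point the reacting atoms form a ring of five atoms.

What do you find in the product, `CN(C)C(=O)[c:8]1[n:3](C)[n:7][c:1](C(F)(F)F)[n:5]1`? Its ring has five members, three nitrogens and two carbons, which makes it a triazole. Walk round it from C8 and you pass N3, N7, C1 and N5, and then you are back at C8. Every group has stayed on its atom: the methyl group on N3, the trifluoromethyl group on C1 and the dimethylamide group on C8, while N7 and N5 bear none.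

Energies are electronic, at B3LYP-D3(BJ)/def2-SVP in the gas phase, counted from the complex of the two partners; how far a bond has come means the share made of its change in Wiberg bond order between the path's two ends. 9.1 kcal/mol is the barrier, -84.7 kcal/mol the reaction energy. The saddle point has C1-N5 at 2.05 Å (bond order 0.30) and N3-C8 at 2.40 Å (bond order 0.16). There the two forming bonds have come 17% of their way on the mean; in its class, 47 steps computed alike, the median is 17% and eight of ten lie between 15% and 18%: this step lies at that median. Of these steps the half with a reaction energy of -78.0 kcal/mol or under has its saddle points at a median of 17%, the other half at 17%: within a point of each other: in this class the two halves do not part; this step is of the more downhill half. Three classes, computed alike and ordered by their median reaction energies, each with that median and, behind it, the median of how far the bonds have come at its saddle points: this step's own class, 47 steps: -78.0 kcal/mol, 17%; 53 steps of the kind a 1,3-dipolar cycloaddition of a diazo compound to an imine: -14.6 kcal/mol, 37%; 208 steps of the kind an ester pyrolysis (syn elimination of an acid from a carboxylic or carbonic ester): +8.8 kcal/mol, 53%. In this step's class the bonds have come within 2 points of the class's median in eight of ten or more of the steps: so much to allow for on a next step of the class.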